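What does this pair of molecules do, atom by atom, and what sits on the atoms that react?

Start from the groups in the drawing: `C[C:4]#[N+:6][CH2-:8].C[C:3]#[C:2]C1CCC1>>C[C:4]1=[N:6][CH2:8][C:3](C)=[C:2]1C1CCC1`. As drawn, from left to right, this step is a 1,3-dipolar cycloaddition of a nitrile ylide to an alkyne.

In the ylide `[CH2-:8][N+:6]#[C:4]C`, C4 carries a methyl group and is triple-bonded to N6, which bears a formal positive charge. N6 is also joined to C8, a methylene end with a formal negative charge. In the alkyne `C[C:3]#[C:2]C1CCC1`, the triple bond between C2 and C3 has a methyl group on C3 and a cyclobutyl group on C2. Two bonds form: C4-C2 joins the methyl-bearing carbon of the ylide to the alkyne carbon with the cyclobutyl group, and C8-C3 joins the methylene end to the alkyne carbon with the methyl group. C2-C3 is drawn as a double bond in the product, and the carbon-nitrogen triple bond of the ylide appears there as a double bond as well. The product `CC1=NCC(C)=C1C1CCC1` has a five-membered ring of four carbons and one nitrogen, and it carries no formal charges.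

Nothing was optimised in a solvent model: the gas-phase geometries are kept, and the energy in such a model is computed on them as they are; all barriers rest on electronic energies from B3LYP-D3(BJ)/def2-SVP; the zero of every barrier is the separated molecules. In the gas phase this step's barrier is 7.9 kcal/mol; in a conductor-like polarizable continuum model of toluene it is 8.9 kcal/mol, a shift of +1.0 kcal/mol with the change of medium. Looking at all 305 counted steps of this class, the shift of the barrier has +1.0 kcal/mol as its median and +0.6 kcal/mol to +1.4 kcal/mol as the span of eight in ten; this step is one of the counted; it lies within that span. Where a further step of this class comes in, the barrier in the gas phase plus 1.0 kcal/mol serves as the estimate of the one in the conductor-like model of toluene, the margin being 0.4 kcal/mol, the farthest that the span runs from its median; the margin is as wide as the shift scatters in the class and says nothing of a model's accuracy. Put to this step, the rule gives 7.9 kcal/mol plus 1.0 kcal/mol, or 8.9 kcal/mol: to the tenth the barrier computed in the conductor-like model of toluene; the barrier in the gas phase, left as it is, lies 1.0 kcal/mol from the value computed in the conductor-like model of toluene.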